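What sits on the reacting atoms, and who vouches for it? For now only the drawing does: `CO[C:11]1=[CH:4][C@@H:6]2[C:8](=O)[O:9][C@H:7]1[C:10](OC)=[C:5]2C>>CO[c:11]1[cH:4][cH:6][c:5](C)[c:10](OC)[cH:7]1.O=[C:8]=[O:9]`. C7 carries one hydrogen and the ring oxygen O9, and its carbon neighbours C11 and C10 each bear a methoxy group. C6 carries one hydrogen and the carbonyl carbon C8. Its neighbours are C4, which bears a hydrogen, and C5, which bears a methyl group. O9 and C8 bridge C7 and C6 across the carbocycle. As drawn, from left to right, this step is a retro-Diels-Alder loss of carbon dioxide from the bicyclic adduct of a 2-pyrone and an alkyne. Two bonds break, C6-C8 and C7-O9, and O9 and C8 leave as part of carbon dioxide.

The forecaster reasoned that C7-O9 was the weaker and more polar bond. Stretching it should leave positive character on C7, and the forecaster mistakenly thought that the methoxy-bearing neighbours should spread that charge, though allylic resonance carries it to C4 and C5, not to those neighbours or their methoxy groups. In the forecaster's view, breaking C6-C8 would leave carbanion-like character on C6 with less support. So the forecaster expected C7-O9 to lengthen ahead of C6-C8, in a single stage with no intermediate. The forecaster assumed that the bicyclic framework and its bridgehead substituents should ease the barrier, but was mistaken about the substituents, which sit on alkene carbons and not on the bridgeheads C6 and C7. The forecaster expected a strongly exothermic step since a benzene ring would form and carbon dioxide would leave. The transition state should then not be late, and the forecaster pictured it as central.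

None of this is evidence yet, so the terms come next. Unless something else is named, an energy here is an electronic energy at B3LYP-D3(BJ)/def2-SVP in the gas phase, and a barrier is counted from the minimum at the reactant end of the path. Bond orders are Wiberg bond orders in the IAO basis and charges are IAO charges.

Where do C6-C8 and C7-O9 stand near the start of the stretch? At 1% of the stretch of the path in which the bonds change the electronic energy at B3LYP-D3(BJ)/def2-SVP in the gas phase is 5.6 kcal/mol above the minimum at the reactant end of the path, with C6-C8 at 1.55 Å (bond order 0.90), C7-O9 at 1.58 Å (0.83).

Where does the transition state lie? The transition state comes at 34% of the stretch of the path in which the bonds change. The blind forecast that the transition state would be central does not hold: judged by how far the bond changes have come at the transition state, 37% on average (under 40% early, over 60% late), the transition state is early; the per cent of the stretch says where it lies on the way, which is another measure.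

At that transition state, which of the two bonds stands further along? At the transition state, C7-O9 is further along than C6-C8.

And which bond moves first over the whole stretch, C7-O9 or C6-C8? The blind forecast that C7-O9 would change before C6-C8 along the path holds: along the path C7-O9 changes before C6-C8. In numbers, C7-O9 is half changed at 34% of the stretch of the path in which the bonds change, and C6-C8 is half changed at 53% of that stretch. As for the shape of the path, the blind forecast that the path would run in one stage holds: along the path the bonds change in one stage.

How high is the climb? The calculation gives a 21.1 kcal/mol barrier in electronic energy above the minimum at the reactant end of the path at ωB97M-V/def2-TZVP//B3LYP-D3(BJ)/def2-SVP in the gas phase. On the path itself the climb comes to a 16.2 kcal/mol barrier in electronic energy above the minimum at the reactant end of the path at B3LYP-D3(BJ)/def2-SVP in the gas phase. The blind forecast of 27.0 kcal/mol for the barrier in electronic energy above the minimum at the reactant end of the path at B3LYP-D3(BJ)/def2-SVP in the gas phase came out 10.8 kcal/mol too high.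

What remains of C6-C8 and C7-O9 at the far reach of the stretch? At 98% of the stretch of the path in which the bonds change the electronic energy at B3LYP-D3(BJ)/def2-SVP in the gas phase is 25.9 kcal/mol below the minimum at the reactant end of the path, with C6-C8 at 2.35 Å (bond order 0.09), C7-O9 at 2.42 Å (0.02).

At 98% of that stretch the path is not yet at its end: the energy there lies 27.6 kcal/mol above the minimum at the product end of the path. The step has a -53.5 kcal/mol reaction energy in electronic energy between the minima at the two ends of the path at B3LYP-D3(BJ)/def2-SVP in the gas phase.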